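Question: which bonds change when the carbene adds to the alkyne in this step, and what margin belongs to a further step of its class?

Answer: in `F[C:5][F:3].CC[C:7]#[C:6]OC(F)(F)F>>CC[C:7]1=[C:6](OC(F)(F)F)[C@@:5]1(F)[F:3]`, two fluorine atoms, one of them labelled F3, sit on C5; an ethyl group sits on C7; and a trifluoromethoxy group, bound through its oxygen, sits on C6.

The step drawn here, read from left to right, is an addition of a singlet carbene to an alkyne (a cyclopropene forms).

Two molecules stand on the left. The first is the carbene, in which C5 carries its two fluorine atoms and nothing else, with no formal charge drawn. The second is an open-chain alkyne, with C7 and C6 joined by a triple bond. One molecule stands on the right, and every atom of both reactants is found in it. This product is neutral and holds a three-membered ring. C5, C6 and C7 are the atoms of that ring. The new bonds on the product side are C5-C7 and C5-C6, each joining the carbene carbon to an alkyne carbon. The drawing shows no bond gone: C7-C6, a triple bond in the alkyne, is the double bond of the ring in the product. C5 has four bonds on the product side, two to fluorine and two within the ring. C7 and C6 each have three neighbours there.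

A reaction energy is the difference between the separate, relaxed molecules of the two sides; electronic energies in the gas phase are used throughout; one set of geometries, optimised at B3LYP-D3(BJ)/def2-SVP, serves both levels.

At M06-2X/def2-TZVP this step's reaction energy is -61.2 kcal/mol; at ωB97M-V/def2-TZVP it is -58.9 kcal/mol, a shift of +2.3 kcal/mol.

Among the 239 steps counted for this class, the median shift is +2.7 kcal/mol, with eight of ten between +1.9 kcal/mol and +3.4 kcal/mol; among those counted, this step lies inside that span.

For a further step of this class, the estimate of the reaction energy at ωB97M-V/def2-TZVP is the value at M06-2X/def2-TZVP plus 2.7 kcal/mol, usually to within 0.8 kcal/mol (how far that span reaches from its median); it is the shift's spread that the margin measures: how near either level comes to the true value is another matter.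

On this step: -61.2 kcal/mol plus 2.7 kcal/mol gives -58.5 kcal/mol; the value computed at ωB97M-V/def2-TZVP is -58.9 kcal/mol; the two values lie 0.4 kcal/mol apart, inside the margin.

How often such an estimate holds was counted on some computed cases of the class; for further cases it may hold less often.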